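The forecaster saw the structures of the two molecules, the bonds that change, the level, the medium and the question asked. It saw none of the calculation's numbers: no energy, no length, no bond order. What do you have in front of you, then? This step: `CC(=O)[C:6]([CH:1]=[CH2:8])=[CH2:7].CC(=O)OC[CH:4]=[O:9]>>CC(=O)OC[C@H:4]1[CH2:8][CH:1]=[C:6](C(C)=O)[CH2:7][O:9]1`.

The step drawn here, read from left to right, is a hetero-Diels-Alder reaction of a diene with a heterodienophile.

Partner A is `[CH2:8]=[CH:1][C:6](=[CH2:7])C(C)=O`, which bears C1, C6, C7 and C8, and partner B is `CC(=O)OC[CH:4]=[O:9]`, which bears C4 and O9.

Read the labels with me. In partner A the chain runs C8, C1, C6, C7, with a methylene end at each terminus, and the acetyl group sits on the inner carbon C6. In partner B the aldehyde carbon C4 is double-bonded to O9 and carries the acetoxymethyl group. Which bonds must form? Two of them: C8-C4 and C7-O9. You can trace the new ring of the product yourself: O9, C4, C8, C1, C6, C7 and back to O9, six atoms in all. In the same step C8-C1, C6-C7 and C4-O9 each drop to a single bond, and C1-C6 rises to a double bond.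

How high should the barrier be? The forecaster reasoned that the acetyl group on C6 would withdraw density from the diene. It also reasoned that the acetoxymethyl group on C4 would withdraw a little more from the aldehyde. It judged neither partner well suited to a normal-demand interaction, and it expected that to show in the barrier, but it was mistaken to count withdrawal against the aldehyde, since normal demand favours an electron-poor dienophile.

What about the two new bonds? The forecaster expected C8-C4 to lead because the diene terminus C8 should pair well with the electrophilic carbon C4. It reasoned that C7-O9 would lag because oxygen would be a poorer partner for the diene terminus and because the acetyl group would disfavour positive character at C7. The forecaster concluded that a ring not yet closed would mean a central transition state.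

Now open the calculation. Here the level is ωB97M-V/def2-TZVP//B3LYP-D3(BJ)/def2-SVP in the gas phase, energies are told in electronic energy with zero-point energy and a barrier is measured from the separated molecules, save where something else is named. The transition state computed for this step is the exo one.

Start with the price of bending the two molecules into their saddle-point shapes, and with what they pay back once they interact. The 20.8 kcal/mol of electronic energy to distort partner A, the 14.6 kcal/mol of electronic energy to distort partner B and the electronic interaction energy of -20.8 kcal/mol between them add up to the barrier of 14.6 kcal/mol in electronic energy above the separated molecules at B3LYP-D3(BJ)/def2-SVP in the gas phase.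

What happens when you change the functional and the basis set?

Level after level on the same structures (the saddle point and the minima on both sides, from B3LYP-D3(BJ)/def2-SVP), the barrier in electronic energy with zero-point energy above the separated molecules in the gas phase reads 16.5 kcal/mol at B3LYP-D3(BJ)/def2-SVP, 19.5 kcal/mol at B3LYP-D3(BJ)/def2-TZVP, 22.0 kcal/mol at M06-2X/def2-TZVP, 16.8 kcal/mol at PBE0-D3(BJ)/def2-TZVP and 22.3 kcal/mol at ωB97M-V/def2-TZVP.

The blind forecast of 26.0 kcal/mol for the barrier in electronic energy with zero-point energy above the separated molecules at ωB97M-V/def2-TZVP//B3LYP-D3(BJ)/def2-SVP in the gas phase proved 3.7 kcal/mol too high.

And where does the step end? It ends at the product, with a reaction energy of -28.4 kcal/mol at ωB97M-V/def2-TZVP//B3LYP-D3(BJ)/def2-SVP in the gas phase, in electronic energy with zero-point energy, between the separate, relaxed molecules of the two sides.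

Turn now to the geometry of the saddle point, and take the carbon-carbon bond to begin with. The optimised structure has C8-C4 at 2.14 Å at the transition state, and the path goes on to C8-C4 at 1.53 Å at the product end of the path.

The blind forecast of 2.05 Å for C8-C4 at the transition state proved 0.09 Å too short, which counts as a hit.

Now look at the oxygen side of the ring. Here you find C7-O9 at 1.98 Å, with C7-O9 at 1.41 Å at the product end of the path still to come.

The blind forecast of 2.35 Å for C7-O9 at the transition state proved 0.37 Å too long.

How far has each bond come? You need a yardstick for that. By bond order is meant the Wiberg bond order in the IAO basis, by charge the IAO charge, at B3LYP-D3(BJ)/def2-SVP.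

The saddle point carries a C8-C4 bond order of 0.41 at the transition state and a C7-O9 bond order of 0.38. The aldehyde's carbon-oxygen bond stands at a C4-O9 bond order of 1.46, and the diene's inner bond at a C1-C6 bond order of 1.33.

Put those on a scale from reactant to product. C8-C4 has covered 41% of the way to its product bond order, and C7-O9 has covered 39% of the way to its product bond order.

On average the two forming bonds stand at 40% of their change in bond order.

As to the place of the saddle point along the path, the blind forecast that the transition state would be central does not hold: the transition state is early.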